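`Fc1c(F)c(F)c([C:3]#[N+:7][S-:8])c(F)c1F.C[C:2]#[C:6]C(F)(F)F>>C[c:2]1[s:8][n:7][c:3](-c2c(F)c(F)c(F)c(F)c2F)[c:6]1C(F)(F)F`

`COC(OC)[C:3]#[N+:7][S-:8].C[C:2]#[C:6]C(F)(F)F>>COC(OC)[c:3]1[n:7][s:8][c:2](C)[c:6]1C(F)(F)F`

The two reactions drawn here belong to one class: read from left to right, each is a 1,3-dipolar cycloaddition of a nitrile sulfide to an alkyne.

The pentafluorophenyl member and the dimethoxymethyl member differ in one group, the one on C3. In the pentafluorophenyl member, C3 carries a benzene ring with fluorine on all five of its remaining carbons. In the dimethoxymethyl member, C3 carries a single carbon that bears one hydrogen and two methoxy groups. Everything else on the page is shared. Each nitrile sulfide is a straight chain of C3, N7 and S8, drawn with a triple bond C3-N7, a positive charge on N7 and a negative charge on S8. The partner in both reactions is the same alkyne: a triple bond C6-C2, with a methyl group on C2 and a trifluoromethyl group on C6.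

Two bonds form in both members: C3-C6 and S8-C2. No bond is drawn as breaking. The changed group is attached directly to C3, a reacting atom that takes on a new bond, and it stays attached there in the product. Each product is an isothiazole, a five-membered ring of one sulfur, one nitrogen and three carbons. Going round the ring, the atoms run S8, N7, C3, C6, C2. Both products have methyl on the carbon bonded to sulfur, trifluoromethyl on the middle carbon, and the changed group on the carbon bonded to nitrogen.

The numbers compared are electronic energies in the gas phase; for either member a barrier is the height above the separated molecules; a gap is called only where it is larger than 1.0 kcal/mol; one set of geometries, from B3LYP-D3(BJ)/def2-SVP, serves both levels.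

The pentafluorophenyl member comes to a barrier of 13.0 kcal/mol at B3LYP/def2-SVP, the dimethoxymethyl member to one of 10.9 kcal/mol; the gap is 2.1 kcal/mol, and the lower barrier is the dimethoxymethyl member's.

For the pentafluorophenyl member the barrier at B3LYP-D3(BJ)/def2-SVP is 3.6 kcal/mol, for the dimethoxymethyl member it is 2.3 kcal/mol; the dimethoxymethyl member's is the lower by 1.3 kcal/mol.

Going from B3LYP/def2-SVP to B3LYP-D3(BJ)/def2-SVP, the barrier of the pentafluorophenyl member moves by -9.4 kcal/mol, that of the dimethoxymethyl member by -8.6 kcal/mol; the gap, the dimethoxymethyl member's barrier less the pentafluorophenyl member's, goes from -2.1 kcal/mol to -1.3 kcal/mol: a move of 0.8 kcal/mol.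

Across 312 counted pairs of 247 reactions in this class, a barrier's move has a median size of 7.7 kcal/mol, a gap's move one of 0.3 kcal/mol, and eight of ten gaps move by no more than 0.8 kcal/mol; the order that is called at B3LYP/def2-SVP, in 111 pairs, stands at B3LYP-D3(BJ)/def2-SVP in 79, is turned round in 5 and is too close to call in 27; this pair is among those counted.

When a further pair of the class is taken up, the gap at B3LYP/def2-SVP stands for the gap at B3LYP-D3(BJ)/def2-SVP, give or take 0.8 kcal/mol in eight cases of ten; against a gap's 0.3 kcal/mol, a barrier's own median move is 7.7 kcal/mol: twice as much or more; these numbers are on the change of level alone, not on how true either level is.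

With 0.8 kcal/mol, the move of this pair's gap lies within the allowance of 0.8 kcal/mol; and the order stands: the lower barrier is the dimethoxymethyl member's at B3LYP/def2-SVP and at B3LYP-D3(BJ)/def2-SVP.

How often such an estimate holds was counted on some computed cases of the class; for further cases it may hold less often.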